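`C[CH:9](C)[S:3][S@@:6](C1CCCC1)=[O:7]`

Bonds to track, by label: H9-O7, H9-C9 and S3-S6, all in `C[CH:9](C)[S:3][S@@:6](C1CCCC1)=[O:7]>>C[C:9](C)=[S:3].C1CCC([S:6][OH:7])C1`. The step drawn here, read from left to right, is a syn elimination of a thiosulfinate over five centres, giving a thiocarbonyl compound and a sulfenic acid. The reactant `C[CH:9](C)[S:3][S@:6](=[O:7])C1CCCC1` has a chain of two sulfur atoms. S3 bears C9 and S6 by single bonds. C9 is the carbon of an isopropyl group that carries two methyl groups and H9. S6 is drawn with a double bond to O7, a single bond to S3 and a single bond to a carbon of a cyclopentyl ring, and its configuration is specified in the drawing. Note for later: in the reactant, H9 and O7 are bonded to neither each other nor a shared atom, with C9, S3 and S6 lying between them. H9 passes from C9 to O7: H9-O7 forms and H9-C9 breaks. S3-S6 breaks too, and the one molecule becomes two. At the saddle point the reacting atoms H9, C9, S3, S6 and O7 form a ring of five atoms. C9-S3 rises to a double bond, and S3 ends up bearing C9 alone. That is the thiocarbonyl compound `C[C:9](C)=[S:3]`. S6-O7 drops to a single bond, and O7 now bears the former H9. That is the sulfenic acid `OSC1CCCC1`. The class here is one where one molecule passes through the saddle point; the barriers stand above the reactant at its lowest located minimum, and B3LYP-D3(BJ)/def2-SVP supplied energies, geometries and harmonic frequencies, for an ideal gas at 298.15 K and 1 atm. To reach a free energy of activation the electronic barrier is corrected for zero-point energy, for thermal enthalpy and, through minus the temperature times its change, for entropy. A barrier of 14.5 kcal/mol in free energy stands beside this step's electronic barrier of 18.7 kcal/mol: the correction is -4.2 kcal/mol. The median of the corrections over 96 counted steps of this class is -3.2 kcal/mol; between -4.1 kcal/mol and -2.8 kcal/mol lie four of five; the step told here lies under that range. Take 3.2 kcal/mol off a further step's electronic barrier to estimate its barrier in free energy; of the class's counted steps at least four in five lay within the margin, 0.9 kcal/mol. Tried on this step: 18.7 kcal/mol with 3.2 kcal/mol taken off comes to 15.5 kcal/mol; the calculation gives 14.5 kcal/mol: 1.0 kcal/mol off, outside the margin. A basis as small as def2-SVP describes oxidised sulfur poorly. This step's electronic barrier is better taken from ωB97M-V/def2-TZVP, which on the same geometries gives 30.0 kcal/mol.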